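Notes to self, starting at the reactant end of the path: two partners stand side by side, and the step as drawn is `C/[N:8]=[N+:3](\C)[N-:9]C(=O)C(F)(F)F.C1CC1[CH:6]=[CH2:2]>>C[N:8]1[N:3](C)[N:9](C(=O)C(F)(F)F)[CH2:2][C@H:6]1C1CC1`.

The step drawn here, read from left to right, is a 1,3-dipolar cycloaddition of an azimine to an alkene.

Reading the drawing. The azimine has three nitrogens in a row: N8, N3, N9. N3 is the middle atom; it carries a methyl group and the formal plus charge. N8 carries the other methyl group and has a double bond to N3. N9 carries the formal minus charge and a carbonyl group with a trifluoromethyl group on it. The alkene has C6 and C2 joined by a double bond; C6 holds the cyclopropyl group and C2 is a methylene end. N8 has to reach C6 and N9 has to reach C2, so a ring closes. Two bonds form, N8-C6 and N9-C2. C6-C2 drops to a single bond, and so does N8-N3. The product holds a five-membered ring made of three nitrogens in a row and two carbons. In it, N3 and N9 carry no formal charge, C6 keeps the cyclopropyl group, and C2 is a ring methylene.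

The level is B3LYP-D3(BJ)/def2-SVP in the gas phase and the energies are given in electronic energy, unless something else is named; a barrier is counted from the complex of the two partners. Bond orders are Wiberg bond orders in the IAO basis.

The four atoms to watch are N8, C6, N9 and C2: 1% into the stretch of the path in which the bonds change, the electronic energy at B3LYP-D3(BJ)/def2-SVP in the gas phase stands at 2.2 kcal/mol above the complex of the two partners; N8-C6 is 2.74 Å long (bond order 0.06), N9-C2 is 2.62 Å long (0.06).

Do N8-C6 and N9-C2 change together or one after the other? Along the path N8-C6 and N9-C2 change together. Along the path the bonds change in one stage.

Same four atoms again: 50% into the stretch of the path in which the bonds change, the electronic energy at B3LYP-D3(BJ)/def2-SVP in the gas phase stands at 11.0 kcal/mol above the complex of the two partners; N8-C6 is 2.22 Å long (bond order 0.31), N9-C2 is 2.14 Å long (0.31).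

Where does the transition state lie? The transition state comes at 57% of the stretch of the path in which the bonds change. Counted in bond orders, the two forming bonds have made 40% of their change in bond order at the transition state, on average: by that measure (under 40% early, over 60% late) it is central; where it lies on the way, in per cent of the stretch, is another measure. Its shape is endo, with the cyclopropyl group as the reference.

Which of the two new bonds has come further at that point? N8-C6 and N9-C2 are about equally far along at the transition state.

How high is the transition state? The calculation gives an 11.5 kcal/mol barrier in electronic energy above the complex of the two partners at B3LYP-D3(BJ)/def2-SVP in the gas phase. Right beside it stands an 18.1 kcal/mol barrier in electronic energy above the complex of the two partners at ωB97M-V/def2-TZVP//B3LYP-D3(BJ)/def2-SVP in the gas phase.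

At 50% of the stretch of the path in which the bonds change the path is not yet at its end: the energy there lies 40.7 kcal/mol above the minimum at the product end of the path. The step as a whole carries a -29.7 kcal/mol reaction energy in electronic energy between the minima at the two ends of the path at B3LYP-D3(BJ)/def2-SVP in the gas phase.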